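`C[c:2]1[n:11][n:10][cH:8][n:7][n:6]1.[CH:5]#[CH:1]>>C[C@@:2]12[N:11]=[N:10][C@@H:8]([N:7]=[N:6]1)[CH:1]=[CH:5]2`

`C[c:2]1[n:11][n:10][cH:8][n:7][n:6]1.Br[C:1]#[CH:5]>>C[C@:2]12[N:11]=[N:10][C@H:8]([N:7]=[N:6]1)[C:1](Br)=[CH:5]2`

Each of the two reactions drawn here, read from left to right, is a Diels-Alder reaction of an azine with an alkyne.

Same in both reactions: the azine, a tetrazine ring of six atoms, with C2, N11, N10, C8, N7 and N6 in that order round the ring. C2 carries a methyl group and C8 a hydrogen. The other molecule is an alkyne, C1 triple-bonded to C5, and C5 has a hydrogen in both. In the hydrogen member the alkyne is ethyne; in the bromo member it is bromoethyne. Two bonds form, C2-C5 and C8-C1, so the alkyne spans the ring between its two carbons. No bond breaks outright. C5-C1 drops to a double bond. Within the tetrazine ring, C2-N6, N7-C8, C2-N11 and N10-C8 each drop to a single bond, while N6-N7 and N11-N10 each rise to a double bond. The one change: C1 bears a hydrogen in the hydrogen member and a bromine in the bromo member. That group sits directly on C1, an atom that gains a bond. Each product is bicyclic, with C2 and C8 as bridgeheads joined by three two-atom bridges: N6-N7, N11-N10 and C5-C1, each with a double bond.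

One set of geometries, from the gas phase, serves both media; at 1.0 kcal/mol or less a gap counts as too close to call; both members' barriers are counted from the separated molecules; the kind of energy and the level stay the same throughout: electronic energy, at B3LYP-D3(BJ)/def2-SVP. In the gas phase one finds a barrier of 14.2 kcal/mol for the hydrogen member and of 15.2 kcal/mol for the bromo member: 1.0 kcal/mol apart, and so too close to call. For the hydrogen member the barrier in a conductor-like polarizable continuum model of toluene is 14.2 kcal/mol, for the bromo member it is 15.5 kcal/mol: the hydrogen member has the lower barrier, by 1.3 kcal/mol. With the change of medium the hydrogen member's barrier moves by 0.0 kcal/mol and the bromo member's by +0.3 kcal/mol; with its sign, as the bromo member's barrier less the hydrogen member's, the gap reads +1.0 kcal/mol and then +1.3 kcal/mol: a move of 0.3 kcal/mol. For the 150 pairs counted in this class, which 119 reactions make up, the same change of medium moves a barrier by 0.2 kcal/mol in the median and a pair's gap by 0.2 kcal/mol, sizes without sign; eight of ten gaps move by 0.5 kcal/mol or less; 74 of the pairs have a gap that is called in the gas phase: in the conductor-like model of toluene the order is kept in 60 of these, turned round in none and too close to call in 14; this pair is one of those counted. When a further pair of the class is taken up, the gap in the gas phase stands for the gap in the conductor-like model of toluene, give or take 0.5 kcal/mol in eight cases of ten; a barrier by itself moves by 0.2 kcal/mol in the median, no further than a gap (0.2 kcal/mol); these numbers leave aside how near the continuum model comes to the truth. With 0.3 kcal/mol, the move of this pair's gap lies within the allowance of 0.5 kcal/mol; too close to call in the gas phase, the pair's order is called in the conductor-like model of toluene: the hydrogen member has the lower barrier.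

How often such an estimate holds was counted on some computed cases of the class; for further cases it may hold less often.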